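`COC(=O)[C:9]#[N+:4][O-:6].C[C:2](C1CC1)=[S:3]`

Five atoms make up the ring in which the bonds change here: C9, N4 and O6 from one molecule, C2 and S3 from the other. That ring is where I look first when I pick up a result like this, with just the drawing in front of me. The reaction as drawn is `COC(=O)[C:9]#[N+:4][O-:6].C[C:2](C1CC1)=[S:3]>>COC(=O)[C:9]1=[N:4][O:6][C@:2](C)(C2CC2)[S:3]1`. The step drawn here, read from left to right, is a 1,3-dipolar cycloaddition of a nitrile oxide to a thiocarbonyl group.

Take the left-hand molecule, `COC(=O)[C:9]#[N+:4][O-:6]`. C9 carries the ester group and is triply bonded to N4; N4 carries the positive charge, and O6, joined to N4, carries the negative one. The other molecule, `C[C:2](=[S:3])C1CC1`, has a thiocarbonyl group: C2 carries a methyl group and a cyclopropyl group, and S3 is double-bonded to C2.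

Now the right-hand side, `COC(=O)[C:9]1=[N:4][O:6][C@:2](C)(C2CC2)[S:3]1`. Two bonds form, C9-S3 and O6-C2, and the ring closes. S3-C2 drops to a single bond. C9-N4 is drawn triple on the left and double on the right, and N4-O6 is drawn single on both sides. C2 now holds four different neighbours: the methyl group, the cyclopropyl group, O6 and S3. C9 keeps the ester group and stands between N4 and S3.

I want three things from the calculation: the place of the transition state on the path, its height, and the state of the two pairs of atoms there. Unless something else is named, an energy here is an electronic energy at B3LYP-D3(BJ)/def2-SVP in the gas phase and a barrier is counted from the complex of the two partners. The charges are IAO charges and the bond orders are of Wiberg's kind, in the IAO basis.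

The atom pairs to watch are C9 with S3 and O6 with C2. 1% of the way along the stretch of the path in which the bonds change, the electronic energy at B3LYP-D3(BJ)/def2-SVP in the gas phase lies 6.3 kcal/mol above the complex of the two partners; C9-S3 measures 2.79 Å (bond order 0.06), O6-C2 measures 2.76 Å (0.04).

Where does the transition state lie? The transition state is reached at 32% of the stretch of the path in which the bonds change. How high is the barrier to it? The calculation gives a barrier of 10.0 kcal/mol at B3LYP-D3(BJ)/def2-SVP in the gas phase, in electronic energy, above the complex of the two partners, and beside it stands a barrier of 11.9 kcal/mol at ωB97M-V/def2-TZVP//B3LYP-D3(BJ)/def2-SVP in the gas phase, in electronic energy, above the complex of the two partners. Is this transition state early or late? Early or late is judged here by the bond orders: on average the two forming bonds have come 22% of their way at the transition state (early under 40%, late over 60%), which makes it early; the place on the way, in per cent of the stretch, is a second measure. The path runs in one stage.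

Back to C9 with S3 and O6 with C2, now at the transition state. 32% of the way along the stretch of the path in which the bonds change, the electronic energy at B3LYP-D3(BJ)/def2-SVP in the gas phase lies 10.0 kcal/mol above the complex of the two partners; C9-S3 measures 2.43 Å (bond order 0.28), O6-C2 measures 2.47 Å (0.16). The path goes on beyond the point at 32% of that stretch: the energy there is still 38.7 kcal/mol above the minimum at the product end of the path. The step has a reaction energy of -28.7 kcal/mol at B3LYP-D3(BJ)/def2-SVP in the gas phase, in electronic energy, between the minima at the two ends of the path. For steps of this kind the more reliable ωB97M-V/def2-TZVP puts the reaction energy about 10 kcal/mol lower than B3LYP-D3(BJ)/def2-SVP does, which would make it about -39 kcal/mol for this step.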